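In `COC(OC)[C@@H:6]1[CH2:5][C:1](c2ccccc2)=[N:3]1>>COC(OC)/[CH:6]=[N:3]\[C:1](c1ccccc1)=[CH2:5]` we have one bond to break, C5-C6, and no new bond to make between atoms that start unbonded. The drawing also asks for changes of bond type around the ring: C5-C1 rises to a double bond, N3-C6 rises to a double bond, and C1-N3 drops to a single bond. The step drawn here, read from left to right, is a four-electron ring opening of a 1-azetine.

Let us read the board slowly. The reactant is a four-membered ring. C1 carries the phenyl group, C6 carries the dimethoxymethyl group and one hydrogen, and C5 is a methylene carbon. In the ring, C5-C6 lies opposite C1-N3. On the right of the arrow the ring is gone: C5 is a methylene end on C1, which keeps its phenyl group, and C6 still holds the dimethoxymethyl group. So the two carbons that part company end up at opposite ends of an open chain.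

How long is the breaking bond when the molecule stands at the saddle point? Along the path we meet C5-C6 at 1.56 Å at the reactant end of the path, then C5-C6 at 2.14 Å at the transition state. The bond orders are of Wiberg's kind, in the IAO basis and the charges are IAO charges, at B3LYP-D3(BJ)/def2-SVP. Now, how far has each bond travelled? The saddle point carries C5-C6 with a bond order of 0.54 at the transition state, and C5-C6 stands at 48% of its change in bond order. Its neighbours in the ring stand at C5-C1 with a bond order of 1.32, N3-C6 with a bond order of 1.37 and C1-N3 with a bond order of 1.47. This is a central transition state, and the path has a single stage.

Does either end of the breaking bond take up charge as the two carbons part? On C5 we find -0.30 e on C5 at the reactant end of the path and -0.34 e on C5 at the transition state. On C6 we find 0.00 e on C6 at the reactant end of the path and 0.03 e on C6 at the transition state.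

Now the energy: how high is this saddle point, and where does the step end? Energies are given in free energy (low modes after Grimme, 1 M) at ωB97M-V/def2-TZVP//B3LYP-D3(BJ)/def2-SVP in the gas phase, unless something else is named, and a barrier is counted from the reactant at its lowest located minimum. The climb comes out as a 40.1 kcal/mol barrier in free energy (low modes after Grimme, 1 M) above the reactant at its lowest located minimum at ωB97M-V/def2-TZVP//B3LYP-D3(BJ)/def2-SVP in the gas phase. Does a continuum solvent around the molecule move this height? Going from the gas phase to the SMD (solvation model based on density) continuum model of acetonitrile at B3LYP-D3(BJ)/def2-SVP, in electronic energy, moves the barrier, counted from the reactant at its lowest located minimum, by 0.1 kcal/mol, which counts as about the same. And what of the open chain on the right of the arrow? The step closes with a 4.4 kcal/mol reaction energy in free energy (low modes after Grimme, 1 M) between the separate, relaxed molecules of the two sides at ωB97M-V/def2-TZVP//B3LYP-D3(BJ)/def2-SVP in the gas phase.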